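Start with the bonds in `CC(=O)c1ccc([C:5]2=[CH:8][C:4](=O)[CH2:6]2)cc1>>CC(=O)c1ccc([C:5]([CH:8]=[C:4]=O)=[CH2:6])cc1`: C4-C6 has to break. That opens the ring of four carbons as drawn. C4-C8 rises to a double bond, and C4 keeps its double bond to oxygen, which gives the ketene end of the product. C5-C6 rises to a double bond, leaving C6 as a methylene end, and C8-C5 drops to a single bond. The benzene ring on C5, with its acetyl group at the opposite ring position, is drawn the same on both sides of the arrow.

The step drawn here, read from left to right, is an electrocyclic ring opening of a cyclobutenone to a vinylketene.

As a synthetic chemist, I want two things from a computed result here. How high is the barrier to this opening? And how much does that number depend on the level somebody happens to pick? The energy between the two ends raises the same question. The saddle point and the minima on both sides were optimised at B3LYP-D3(BJ)/def2-SVP, and every other level below is a single point on those geometries.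

The level is B3LYP-D3(BJ)/def2-SVP in the gas phase and the energies are given in electronic energy, unless something else is named; a barrier is counted from the reactant at its lowest located minimum.

The geometry's own level gives a barrier above the reactant at its lowest located minimum, in electronic energy at B3LYP-D3(BJ)/def2-SVP in the gas phase that comes to 25.3 kcal/mol. For the two ends of the step, the calculation has a 0.0 kcal/mol reaction energy between the reactant and the product, each at its lowest located minimum, in electronic energy at B3LYP-D3(BJ)/def2-SVP in the gas phase.

Now keep the functional and swap the basis set. That swap yields a barrier above the reactant at its lowest located minimum, in electronic energy at B3LYP-D3(BJ)/6-31G(d)//B3LYP-D3(BJ)/def2-SVP in the gas phase that comes to 25.8 kcal/mol. For the two ends it yields a 1.5 kcal/mol reaction energy between the reactant and the product, each at its lowest located minimum, in electronic energy at B3LYP-D3(BJ)/6-31G(d)//B3LYP-D3(BJ)/def2-SVP in the gas phase. From B3LYP-D3(BJ)/def2-SVP to B3LYP-D3(BJ)/6-31G(d)//B3LYP-D3(BJ)/def2-SVP the barrier, counted from the reactant at its lowest located minimum, moves by 0.5 kcal/mol, which counts as about the same; both barriers are in electronic energy in the gas phase.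

Next, on that same basis set, a further single point delivers a barrier above the reactant at its lowest located minimum, in electronic energy at B3LYP/6-31G(d)//B3LYP-D3(BJ)/def2-SVP in the gas phase that comes to 26.5 kcal/mol. The two ends come out with a 2.8 kcal/mol reaction energy between the reactant and the product, each at its lowest located minimum, in electronic energy at B3LYP/6-31G(d)//B3LYP-D3(BJ)/def2-SVP in the gas phase. From B3LYP-D3(BJ)/def2-SVP to B3LYP/6-31G(d)//B3LYP-D3(BJ)/def2-SVP the barrier, counted from the reactant at its lowest located minimum, rises by 1.2 kcal/mol; both barriers are in electronic energy in the gas phase.

Then the functional changes and the basis set changes with it. This single point delivers a barrier above the reactant at its lowest located minimum, in electronic energy at M06-2X/def2-TZVP//B3LYP-D3(BJ)/def2-SVP in the gas phase that comes to 27.4 kcal/mol. For the ends of the step there is a -0.9 kcal/mol reaction energy between the reactant and the product, each at its lowest located minimum, in electronic energy at M06-2X/def2-TZVP//B3LYP-D3(BJ)/def2-SVP in the gas phase. From B3LYP-D3(BJ)/def2-SVP to M06-2X/def2-TZVP//B3LYP-D3(BJ)/def2-SVP the barrier, counted from the reactant at its lowest located minimum, rises by 2.1 kcal/mol; both barriers are in electronic energy in the gas phase.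

One remaining single point on the same geometries delivers a barrier above the reactant at its lowest located minimum, in electronic energy at ωB97M-V/def2-TZVP//B3LYP-D3(BJ)/def2-SVP in the gas phase that comes to 27.8 kcal/mol. The two ends carry a 0.9 kcal/mol reaction energy between the reactant and the product, each at its lowest located minimum, in electronic energy at ωB97M-V/def2-TZVP//B3LYP-D3(BJ)/def2-SVP in the gas phase. From B3LYP-D3(BJ)/def2-SVP to ωB97M-V/def2-TZVP//B3LYP-D3(BJ)/def2-SVP the barrier, counted from the reactant at its lowest located minimum, rises by 2.5 kcal/mol; both barriers are in electronic energy in the gas phase.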